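`[CH:3]#[N+:9][O-:1].FC(F)(F)[C:2](C(F)(F)F)=[O:5]`

Bonds first: C3-O5 and O1-C2 are the two you have to make, and you can read them off the reaction as drawn, `[CH:3]#[N+:9][O-:1].FC(F)(F)[C:2](C(F)(F)F)=[O:5]>>FC(F)(F)[C:2]1(C(F)(F)F)[O:1][N:9]=[CH:3][O:5]1`. The step drawn here, read from left to right, is a 1,3-dipolar cycloaddition of a nitrile oxide to a carbonyl group. What are you looking at on the left? One molecule is `[CH:3]#[N+:9][O-:1]`, where C3 carries a single hydrogen and a triple bond to N9. N9 bears the formal positive charge and is bonded to O1, which bears the formal negative charge. The other molecule is `[O:5]=[C:2](C(F)(F)F)C(F)(F)F`, a ketone whose carbon C2 carries two trifluoromethyl groups and a double bond to O5. And what do you have to break? No atom leaves its partner here. C3-N9 goes from the triple bond drawn on the left to a double bond, and O5-C2 drops to a single bond. What do you get on the right? You get `FC(F)(F)[C:2]1(C(F)(F)F)[O:5][CH:3]=[N:9][O:1]1`, a five-membered ring running through C2, O1, N9, C3 and O5, with both formal charges gone and both trifluoromethyl groups on C2. The barriers told here are electronic energies, all at B3LYP-D3(BJ)/def2-SVP; every barrier is taken from the separated molecules; the geometries are those optimised in the gas phase, and a solvent model enters by single-point energies on them. From the gas phase to a conductor-like polarizable continuum model of toluene this step's barrier goes from 5.7 kcal/mol to 6.2 kcal/mol; the shift with the change of medium is +0.5 kcal/mol. With 72 steps of this class counted, the shift of the barrier has +1.5 kcal/mol as its median and +1.2 kcal/mol to +1.9 kcal/mol as the span of eight in ten; this step is one of the counted; it lies below that span. When a further step of the class is taken up, the barrier in the conductor-like model of toluene is estimated as the one in the gas phase plus 1.5 kcal/mol; the margin that goes with the estimate is 0.4 kcal/mol, the farthest that the span runs from its median; what the margin covers is the shift's spread among the counted steps, not a model's error. This step's barrier by the rule is 5.7 kcal/mol plus 1.5 kcal/mol, which is 7.2 kcal/mol, while the conductor-like model of toluene gives 6.2 kcal/mol, so that 1.0 kcal/mol lies between the two, outside the margin; without the 1.5 kcal/mol of the rule the gap is 0.5 kcal/mol, the smaller of the two: here the 1.5 kcal/mol takes the estimate further off.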